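`CC(C)/[CH:6]=[S+:8]/[O-:1].C[C:7](C1CC1)=[CH2:2]`

The ring in which the bonds change has five atoms at the saddle point, C6, S8, O1, C7 and C2, in the reaction `CC(C)/[CH:6]=[S+:8]/[O-:1].C[C:7](C1CC1)=[CH2:2]>>CC(C)[C@@H:6]1[S:8][O:1][C@:7](C)(C2CC2)[CH2:2]1`. The step drawn here, read from left to right, is a 1,3-dipolar cycloaddition of a sulfine (a thiocarbonyl oxide) to an alkene.

Reading the left side: C6 carries the isopropyl group and a hydrogen and is double-bonded to S8, which is also bonded to O1, with a formal positive charge on S8 and a formal negative one on O1. In the other molecule, C7 carries a methyl group and a cyclopropyl group, and C2 is the methylene end of the double bond. On the right, C6-C2 is a new bond and O1-C7 is a new bond. C6-S8 drops to a single bond, and C2-C7 drops to a single bond. The product is a neutral five-membered ring, and its sulfur and oxygen sit side by side. C7 now holds O1, the methyl group and the cyclopropyl group, and the three-membered ring stays as drawn.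

Note to self on the structures behind the energies: the saddle point, an exo one, and the minima on both sides were optimised at B3LYP-D3(BJ)/def2-SVP, and every other level here is a single point on those geometries. What does each level give for the barrier at this saddle point? What does each give for the reaction energy? How far does each barrier sit from the number at the level of the geometries?

Barriers are counted from the separated molecules; unless something else is named they are given in electronic energy, in the gas phase, at B3LYP-D3(BJ)/def2-SVP. The starting number for these notes is a 5.4 kcal/mol barrier in electronic energy above the separated molecules at B3LYP-D3(BJ)/def2-SVP in the gas phase. Swapping the basis set, the calculation on those geometries gives a 5.9 kcal/mol barrier in electronic energy above the separated molecules at B3LYP-D3(BJ)/6-31G(d)//B3LYP-D3(BJ)/def2-SVP in the gas phase. The next level on the same geometries comes out as a 15.9 kcal/mol barrier in electronic energy above the separated molecules at M06-2X/def2-TZVP//B3LYP-D3(BJ)/def2-SVP in the gas phase. The last one in my list gives an 18.9 kcal/mol barrier in electronic energy above the separated molecules at ωB97X-D/def2-TZVP//B3LYP-D3(BJ)/def2-SVP in the gas phase.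

Now the reaction energies, for the ring `CC(C)[C@H]1C[C@@](C)(C2CC2)OS1` against the two starting molecules. The calculation has a reaction energy of -47.6 kcal/mol in electronic energy between the separate, relaxed molecules of the two sides at B3LYP-D3(BJ)/def2-SVP in the gas phase. With the other basis set, the entry is a reaction energy of -45.7 kcal/mol in electronic energy between the separate, relaxed molecules of the two sides at B3LYP-D3(BJ)/6-31G(d)//B3LYP-D3(BJ)/def2-SVP in the gas phase. The next level on my list gives a reaction energy of -39.3 kcal/mol in electronic energy between the separate, relaxed molecules of the two sides at M06-2X/def2-TZVP//B3LYP-D3(BJ)/def2-SVP in the gas phase. For the last one, I write down a reaction energy of -34.5 kcal/mol in electronic energy between the separate, relaxed molecules of the two sides at ωB97X-D/def2-TZVP//B3LYP-D3(BJ)/def2-SVP in the gas phase.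

Back to the barrier, to take the shifts in the same sequence of levels. Going from B3LYP-D3(BJ)/def2-SVP to B3LYP-D3(BJ)/6-31G(d)//B3LYP-D3(BJ)/def2-SVP, in electronic energy in the gas phase, moves the barrier, counted from the separated molecules, by 0.5 kcal/mol, which counts as about the same. For the next level, going from B3LYP-D3(BJ)/def2-SVP to M06-2X/def2-TZVP//B3LYP-D3(BJ)/def2-SVP, in electronic energy in the gas phase, raises the barrier, counted from the separated molecules, by 10.5 kcal/mol. And for the last, going from B3LYP-D3(BJ)/def2-SVP to ωB97X-D/def2-TZVP//B3LYP-D3(BJ)/def2-SVP, in electronic energy in the gas phase, raises the barrier, counted from the separated molecules, by 13.4 kcal/mol.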